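`C[C:4]#[N+:1][CH2-:2].CC(=O)OC[C:8]#[C:5]C`

C4-C8 and C2-C5 are the bonds to be made in `C[C:4]#[N+:1][CH2-:2].CC(=O)OC[C:8]#[C:5]C>>CC(=O)OC[C:8]1=[C:5](C)[CH2:2][N:1]=[C:4]1C`, and none is to be broken. As drawn, from left to right, this step is a 1,3-dipolar cycloaddition of a nitrile ylide to an alkyne.

What does the ylide bring to the reaction? Its carbon C4 carries a methyl group and is triple-bonded to N1. N1 is also bonded to C2, a methylene carbon. The formal positive charge stands on N1, and the formal negative charge stands on C2.

What does the alkyne bring? Its triple bond joins C8 and C5. C5 carries a methyl group. C8 carries an acetoxymethyl group, in which a methylene carbon links C8 through oxygen to an acetyl group.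

Which end is joined to which? C4, the methyl-bearing ylide carbon, is bonded to C8, the alkyne carbon with the acetoxymethyl group. C2 is bonded to C5, the methyl-bearing alkyne carbon.

What does the product look like? It has a ring of five atoms: C4, N1, C2, C5 and C8. C8-C5 is a double bond there, N1 is doubly bonded to C4, and neither nitrogen nor carbon in the ring has a formal charge.

A solvent model enters by single points alone, on the geometries optimised in the gas phase; barriers are told in electronic energy, at B3LYP-D3(BJ)/def2-SVP; a barrier is counted from the separated molecules. From the gas phase to a conductor-like polarizable continuum model of toluene this step's barrier goes from 5.4 kcal/mol to 6.1 kcal/mol, a shift of +0.7 kcal/mol with the change of medium. Among the steps counted for the class, 305 in all, the same change of medium shifts the barrier by +1.0 kcal/mol in the median, and by +0.6 kcal/mol to +1.4 kcal/mol in eight of ten; this step is one of the counted; it lies within that span. For a further step that belongs to this class, the barrier in the gas phase plus 1.0 kcal/mol serves as the estimate of the one in the conductor-like model of toluene, plus or minus 0.4 kcal/mol, the span's greatest distance from the median; the margin speaks of the shift alone and leaves open whether the continuum model is right. On the present step 5.4 kcal/mol plus 1.0 kcal/mol comes out at 6.4 kcal/mol, and the calculation in the conductor-like model of toluene has 6.1 kcal/mol; the gap, 0.3 kcal/mol, lies inside the margin; without the 1.0 kcal/mol of the rule the gap is 0.7 kcal/mol.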